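`C/[N:3]=[C:6](\c1ccc(-c2ccccc2Cl)cc1)[N:1]=[N+:5]=[N-:2]`

The bonds to be made and broken lie among the labelled atoms N1, N2, N3, N5 and C6 of `C/[N:3]=[C:6](\c1ccc(-c2ccccc2Cl)cc1)[N:1]=[N+:5]=[N-:2]>>C[n:3]1[c:6](-c2ccc(-c3ccccc3Cl)cc2)[n:1][n:5][n:2]1`. As drawn, from left to right, this step is an azide-tetrazole ring closure. The reactant is an open-chain azide. Its carbon C6 has three partners: N3 through a double bond, N1 through a single bond, and an aryl ring through a single bond. N3 bears a methyl group and has no bond to N2 or N5. The azide chain runs from N1 through N5 to the terminal atom N2, with double bonds along it, a formal positive charge on N5 and a formal negative charge on N2. The aryl group on C6 is a benzene ring that carries, para to C6, an ortho-chlorophenyl ring. The product is a neutral tetrazole: a five-membered ring of one carbon and four nitrogens, with the ring atoms in the sequence N3, C6, N1, N5, N2. One new bond closes this ring: N3-N2 joins the methyl-bearing nitrogen to the terminal nitrogen of the azide. No bond is broken, and no atom leaves. In one Kekulé form of the ring, N3-C6 and N1-N5 drop to single bonds and C6-N1 rises to a double bond. The formal charges on N5 and N2 are absent from the product as drawn. By reaction energy is meant the difference between the reactant and the product, each at its lowest located minimum; one set of geometries, optimised at B3LYP-D3(BJ)/def2-SVP, serves both levels; the comparison is of electronic energies in the gas phase. This step's reaction energy is -17.9 kcal/mol at B3LYP/def2-SVP and -18.2 kcal/mol at B3LYP-D3(BJ)/def2-SVP; that is a shift of -0.3 kcal/mol. Over 401 counted steps of this class, the median shift is -0.8 kcal/mol and eight of ten fall between -1.2 kcal/mol and -0.3 kcal/mol; among those counted, this step lies at the upper end of that span. On a further step of the class, the reaction energy at B3LYP-D3(BJ)/def2-SVP is estimated as the one at B3LYP/def2-SVP less 0.8 kcal/mol, with a margin of 0.5 kcal/mol (how far that span reaches from its median); it is the shift's spread that the margin measures: how near either level comes to the true value is another matter. This step by the rule: -17.9 kcal/mol less 0.8 kcal/mol comes to -18.7 kcal/mol, against -18.2 kcal/mol at B3LYP-D3(BJ)/def2-SVP; the difference, 0.5 kcal/mol, is inside the margin.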